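`COC[C:9]1([C:7](=O)[N:6]=[N+:2]=[N-:3])CC1>>COC[C:9]1([N:6]=[C:7]=O)CC1.[N:2]#[N:3]`

`N#Cc1ccc([C:9]2([C:7](=O)[N:6]=[N+:2]=[N-:3])CC2)cc1>>N#Cc1ccc([C:9]2([N:6]=[C:7]=O)CC2)cc1.[N:2]#[N:3]`

Taken from left to right as drawn, the one reaction is a Curtius rearrangement and so is the other.

The single change between the two structures is the group on C9: a methoxymethyl group in the methoxymethyl member, a 4-cyanophenyl group in the 4-cyanophenyl member. On the left-hand side each reaction has one molecule, an acyl azide. There C9 is a carbon of a three-membered ring and bears the carbonyl carbon C7, and C7 is bonded to N6, the end of the azide chain N6, N2, N3, with a positive formal charge on N2 and a negative one on N3. On the right-hand side each reaction has two molecules: an isocyanate, in which N6 stands on C9 and C7 links N6 to the oxygen, and dinitrogen, made up of N2 and N3. For both members the right-hand side has the new bond C9-N6, and C9-C7 and N6-N2 are gone. C7-N6, drawn single on the left-hand side, is double on the right-hand side; N2-N3, drawn double, is triple; the formal charges are gone. The changed group sits directly on C9, an atom whose bonds change, on both sides of each reaction. In the methoxymethyl member its methylene carbon is the atom bonded to C9, with the ether oxygen next along the group. In the 4-cyanophenyl member a carbon of the benzene ring is bonded to C9, and the cyano group stands on the ring carbon opposite.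

The four reaction energies are computed at B3LYP-D3(BJ)/def2-SVP for the gas phase; both reaction energies are defined alike: the difference between the separate, relaxed molecules of the two sides, with the left-hand side subtracted; the same structures, optimised at B3LYP-D3(BJ)/def2-SVP, are used for both kinds of energy, and the harmonic frequencies come from that level; lower means further towards the negative; at 1.0 kcal/mol or less apart, two reaction energies are too close to call; a molecule's zero-point-corrected energy takes in, beside the electronic energy, the energy that its harmonic vibrations keep at absolute zero.

In electronic energy the methoxymethyl member shows a reaction energy of -41.7 kcal/mol, the 4-cyanophenyl member one of -40.4 kcal/mol; the methoxymethyl member's reaction energy is the lower of the two, by 1.3 kcal/mol.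

The methoxymethyl member's reaction energy in the zero-point-corrected energy amounts to -44.4 kcal/mol, the 4-cyanophenyl member's to -43.3 kcal/mol, so that the methoxymethyl member lies 1.1 kcal/mol lower.

The 4-cyanophenyl member's reaction energy less the methoxymethyl member's equals the energy of an exchange on paper, in which the 4-cyanophenyl member's reaction runs forwards and the methoxymethyl member's backwards.

Between electronic energy and the zero-point-corrected energy the shifts in reaction energy are -2.7 kcal/mol for the methoxymethyl member, -2.9 kcal/mol for the 4-cyanophenyl member; the difference was +1.3 kcal/mol and becomes +1.1 kcal/mol: a change of 0.2 kcal/mol.

In this class, where 297 pairs of 203 reactions are counted, 0.1 kcal/mol is the median size of a difference's change, 2.6 kcal/mol that of a reaction energy's shift; in eight pairs out of ten the change is 0.2 kcal/mol or less; a lower member can be named in electronic energy in 148 pairs: in the zero-point-corrected energy the same member is lower in 138, the other in none, and the call is too close in 10; this pair is part of that count.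

If a further pair from the class is to be judged, the difference in the zero-point-corrected energy can be put equal to the one in electronic energy, a rule that is off by 0.2 kcal/mol or less eight times out of ten; of the 148 ranked pairs the ranking survives in 138; single reaction energies are shifted at least twice as much, 2.6 kcal/mol against 0.1 kcal/mol in the median; the counts compare one setting with the other and give no verdict on the harmonic treatment.

Held against that rule, this pair's difference changes by 0.2 kcal/mol, within the rule's 0.2 kcal/mol; the methoxymethyl member stays the lower member, in electronic energy and in the zero-point-corrected energy.

How often such an estimate holds was counted on some computed cases of the class; for further cases it may hold less often.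

The electronic reaction energies are better taken from ωB97M-V/def2-TZVP, which on the same geometries gives -51.2 kcal/mol for the methoxymethyl member and -49.6 kcal/mol for the 4-cyanophenyl member.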